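Study notes, one step to keep straight: `COC(=O)c1cc[c:4](-[c:6]2[n:7][o:5][c:8](=O)[o:1]2)cc1>>COC(=O)c1cc[c:4]([N:7]=[C:6]=[O:1])cc1.O=[C:8]=[O:5]`.

On seeing the ring the forecaster thought that N7-O5 would be the weakest link. It reasoned that this bond should act as the trigger for the whole change.

Before going on, what the drawing gives me. The reactant holds a ring of five atoms: C6, N7, O5, C8 and O1. C6 is the ring carbon that carries the aryl group through C4. C8 is the carbonyl carbon of the ring, bonded to O5, to O1 and to an oxygen outside the ring. Across the benzene ring from C4 stands the ester group, drawn alike on both sides of the arrow. On the product side C4 is bonded to N7, N7 to C6 and C6 to O1. That chain is the isocyanate. C8 departs with O5 and its outer oxygen as carbon dioxide. So C4-N7 forms, and C4-C6, N7-O5 and C8-O1 break. As drawn, one bond forms and three break.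

As drawn, from left to right, this step is a loss of carbon dioxide from a dioxazolone to an isocyanate (the Lossen type).

The forecaster pictured the aryl group shifting from C6 to N7 as N7 gave up O5. N7-O5 should be clearly stretched at the saddle point. The new C4-N7 bond was thought to be only starting to form there, and it should still be long at that point. The forecaster argued that the barrier would be set by the need to break N7-O5 and to begin the skeletal reorganisation. It judged that the ester group should nudge that barrier up a little, because the aryl ring would then migrate less readily toward an electron-poor nitrogen, but it expected this effect to stay small. The forecaster concluded that partly stretched breaking bonds and a still loose forming bond would put the saddle point in the middle of the coordinate.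

Now the calculation, beginning with the geometry. The optimised reactant has an N7-O5 distance of 1.40 Å at the reactant end of the path, with a C8-O1 distance of 1.38 Å and a C4-C6 distance of 1.46 Å.

Next along the path comes an N7-O5 distance of 1.93 Å at the transition state. The forecast of 1.90 Å for N7-O5 was 0.03 Å too short, which counts as a hit. The new bond stands at a C4-N7 distance of 2.16 Å. The forecast of 2.15 Å for C4-N7 was 0.01 Å too short, which counts as a hit. The remaining two bonds on the list show a C8-O1 distance of 2.15 Å and a C4-C6 distance of 1.53 Å. For comparison, the finished aryl-nitrogen link has a C4-N7 distance of 1.39 Å at the product end of the path.

Now the electronic side: the bond orders are of Wiberg's kind, in the IAO basis and the charges are IAO charges, at B3LYP-D3(BJ)/def2-SVP. Three of the values belong to the breaking bonds: an N7-O5 bond order of 0.35 at the transition state, a C8-O1 bond order of 0.19 and a C4-C6 bond order of 0.85. The forming bond has a C4-N7 bond order of 0.16. Two further ring bonds carry a C6-O1 bond order of 1.51 and an O5-C8 bond order of 1.68.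

How far has each bond come? N7-O5 has made 65% of its change in bond order, and C8-O1 has made 81% of its change in bond order. By this measure C8-O1 is ahead at the transition state, so the guess that N7-O5 would lead as the trigger does not hold there. C4-C6 has made 21% of its change in bond order, and C4-N7 has made 14% of its change in bond order. The four forming and breaking bonds have made 45% of their change in bond order on average. The same structure has a synchronicity of 0.59 at the transition state. The blind forecast that the transition state would be central holds: the transition state is central.

On the sequence, along the path N7-O5 changes before C4-N7, and along the path C8-O1 changes before C4-N7. For the aryl link, along the path N7-O5 changes before C4-C6. The path runs in one stage.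

A look at the ring oxygens: O1 carries -0.30 e on O1 at the reactant end of the path and then -0.47 e on O1 at the transition state. O5 carries -0.21 e on O5 at the reactant end of the path and then -0.30 e on O5 at the transition state.

Last, the energies. The level is ωB97M-V/def2-TZVP//B3LYP-D3(BJ)/def2-SVP in the gas phase and the energies are given in free energy (low modes after Grimme, 1 atm), unless something else is named; a barrier is counted from the minimum at the reactant end of the path. The step as a whole comes with a reaction energy in free energy (low modes after Grimme, 1 atm) between the minima at the two ends of the path at ωB97M-V/def2-TZVP//B3LYP-D3(BJ)/def2-SVP in the gas phase that comes to -46.5 kcal/mol. For the climb itself the calculation gives a barrier in free energy (low modes after Grimme, 1 atm) above the minimum at the reactant end of the path at ωB97M-V/def2-TZVP//B3LYP-D3(BJ)/def2-SVP in the gas phase that comes to 41.0 kcal/mol. The blind forecast of 31.0 kcal/mol for the barrier in free energy (low modes after Grimme, 1 atm) above the minimum at the reactant end of the path at ωB97M-V/def2-TZVP//B3LYP-D3(BJ)/def2-SVP in the gas phase was 10.0 kcal/mol too low.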